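The bonds to be made and broken are drawn in the reaction `CC(C)(C)[C:7]#[CH:6].C[BH:5]C>>CC(C)(C)/[CH:7]=[CH:6]/[B:5](C)C`. As drawn, from left to right, this step is a hydroboration of an alkyne by a free monomeric borane, boron and hydrogen adding to one side over four centres. On the product side C6-B5 and C7-H5 are new, and B5-H5 is gone: H5 passes from B5 to C7, and B5 bonds to C6. C6-C7 is a triple bond in the alkyne and a double bond in the product. The alkyne is a terminal one: C6 is its end carbon and carries one hydrogen, and C7 carries a tert-butyl group. The borane is dimethylborane, in which B5 holds two methyl groups besides H5. The product is an alkenylborane in which B5 is bonded to three carbon atoms. As drawn, the dimethylboryl group on C6 and the tert-butyl group on C7 stand trans across the double bond, which places H5 cis to B5. A reaction energy is the difference between the separate, relaxed molecules of the two sides; the energies are electronic, in the gas phase; the geometries come from B3LYP-D3(BJ)/def2-SVP and stay the same at both levels. At B3LYP/def2-SVP this step's reaction energy is -48.7 kcal/mol; at B3LYP-D3(BJ)/def2-SVP it is -54.0 kcal/mol; the shift is -5.3 kcal/mol. Over 104 counted steps of this class, the median shift is -5.3 kcal/mol, with eight of ten between -8.0 kcal/mol and -4.2 kcal/mol; this step is among those counted and lies inside that span. As to a further step of the class, the estimate of the reaction energy at B3LYP-D3(BJ)/def2-SVP is the value at B3LYP/def2-SVP less 5.3 kcal/mol, give or take 2.7 kcal/mol, that span's farthest reach from its median; it is the shift's spread that the margin measures: how near either level comes to the true value is another matter. On this step -48.7 kcal/mol less 5.3 kcal/mol gives -54.0 kcal/mol, which is the value computed at B3LYP-D3(BJ)/def2-SVP to the tenth.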